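On seeing the two reactants, `C[CH3:3]` and `O=[C:8]=[N:5]O`, the forecaster thought of a four-centre addition to an unactivated bond of carbon to hydrogen. The drawn structures say what has to change. C3-H3 breaks, C3-C8 forms and H3-N5 forms. The product is a single molecule, `C[CH2:3][C:8](=O)[NH:5]O`, and the reacting atoms C3, H3, N5 and C8 form a ring of four atoms at the transition state.

The forecaster reasoned that an arrangement of this kind would be geometrically and electronically unfavourable. It reasoned that the hydrocarbon partner offers neither acidity nor a lone pair to begin the interaction. The second partner was expected to have to bend at C8, and that bending was expected to add a cost in distortion. The hydroxy group on N5 was thought to make C8 a better electrophile and the nitrogen a poorer base, so the forecaster expected the two effects to cancel. The forecaster judged that the energy released on forming the product would do nothing much for a barrier made up of distortion. A very high barrier was therefore expected.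

For the geometry, the forecaster pictured the hydrogen substantially handed over to nitrogen. C3-H3 was expected to be stretched beyond a normal bond of its kind. H3-N5 was expected to be longer than a finished bond of nitrogen to hydrogen. The forecaster argued that these two distances, set beside a long contact between C3 and C8, would make the transition state neither reactant-like nor product-like. Its guess for the position was a central transition state.

The RGD1 data set reports no path followed from this saddle point at a DFT level; it assigned the saddle point to this reaction with a trained classifier. The saddle point and the energies are the set's: electronic energies at B3LYP-D3/TZVP in the gas phase, each side as the set optimised it, each molecule on its own. Ours, at B3LYP-D3(BJ)/def2-SVP on the set's geometries, are the bond orders (Wiberg, IAO basis) and the IAO charges.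

The geometry of the four-membered ring comes first in this discussion, bond by bond. The optimised saddle point has C3-H3 at 1.36 Å at the transition state. For this breaking bond, the forecast of 1.50 Å for C3-H3 came out 0.14 Å too long, which counts as a hit. The hydrogen's other contact in the same structure is H3-N5 at 1.31 Å. The forecast of 1.25 Å for H3-N5 came out 0.06 Å too short, which counts as a hit. The remaining side of the ring that forms or breaks is the new bond between the two carbon atoms, and the structure shows C3-C8 at 1.99 Å.

Lengths alone do not say what share of its change each bond has made; the bond orders address that question. In the calculation, C3-H3 stands at 62% of its change in bond order. For the two forming bonds, C3-C8 stands at 42% of its change in bond order, and H3-N5 stands at 44% of its change in bond order. Over all three, the three forming and breaking bonds have made 49% of their change in bond order on average. The same analysis yields a synchronicity of 0.87 at the transition state. As to where the saddle point stands between the two sides, the blind forecast that the transition state would be central holds: the transition state is central.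

The energies complete the case. The data set's values give a reaction energy of -25.6 kcal/mol. The back reaction faces a reverse barrier of 80.6 kcal/mol above the product. In the forward direction the computed result is a barrier above the separate reactants that comes to 55.0 kcal/mol. On this quantity, the blind forecast of 85.0 kcal/mol for the barrier came out 30.0 kcal/mol too high.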